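The question is what barrier the substrate and the furan face when they join, and how long the two new bonds are at the saddle point. The drawn reaction is `c1(/[CH:9]=[CH:3]/C(NO)=O)ccc(cn1)/C=C/C(=O)c1ccc(N2CCN(CC2)C)cc1.o1[cH:2][cH:7][cH:6][cH:8]1>>[C@@H:8]12[C@H:3](C(=O)NO)[C@@H:9](c3ccc(/C=C/C(=O)c4ccc(cc4)N4CCN(CC4)C)cn3)[C@@H:2]([CH:7]=[CH:6]1)O2`. The substrate has a double bond C9-C3. C9 is attached to the pyridine ring at the carbon next to the ring nitrogen, and C3 is attached to the carbonyl carbon of the hydroxamic acid group. The pyridine ring also bears an enone. The furan is a five-membered ring in which the oxygen is bonded to C2 and C8, and C7 and C6 complete the ring. Between the drawn reactants and the drawn product, C9-C2 forms and C3-C8 forms, and the oxygen comes to bridge C2 and C8. C9-C3 falls to a single bond, as do C2-C7 and C6-C8, and C7-C6 becomes a double bond.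

In kind, the step is a Diels-Alder reaction.

The forecaster had the drawings, the changing bonds, the method and the questions, but no number. The forecaster reasoned that the furan would have to give up its aromatic stabilisation. It reasoned that the alkene would lose conjugation with both the pyridine ring and the carbonyl group. It expected both costs to raise the barrier. It expected the electron-poor character of the alkene to help somewhat, with the enone lowering the acceptor orbital. It also expected the attraction between the two partners in contact to add to the barrier. The forecaster concluded that the costs would weigh heavier than the help.

For the two new bonds, the forecaster thought that the carbonyl group at C3 would be only moderately withdrawing, and that C9 should be only mildly electrophilic. The forecaster reasoned that the pyridine ring and the enone could delocalise negative charge developing at C9 onto the ring nitrogen and the ketone. It expected this to favour attack at C3, where the acceptor orbital should have a large coefficient. The forecaster concluded that C3-C8 should be the more advanced bond and that C9-C2 should be the less advanced one, with a moderate difference between them.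

Now the calculation.

The neural network potential OrbMol v2 supplied the energies and geometries. The potential aims to copy ωB97M-V with def2-TZVPD. Geometries and energies both carry a correction from a small network trained on similar steps at the potential's target DFT level.

Counting starts at the two partners' complex, in gas-phase electronic energy.

How large is the barrier? This step has a 26.2 kcal/mol barrier. The blind guess of 25.0 kcal/mol for the barrier came out 1.2 kcal/mol too low. For the overall change the calculation gives an energy change of -3.1 kcal/mol from start to end of the path. Only one starting conformer and arrangement of the partners was followed.

GFN2-xTB gave charges and Wiberg bond orders. What do the new bonds look like at the saddle point? The transition state shows C9-C2 with a bond order of 0.37 in the transition state and C3-C8 with a bond order of 0.36. The alkene bond appears as C9-C3 with a bond order of 1.39. The furan ring carries C2-C7 with a bond order of 1.29, C7-C6 with a bond order of 1.56 and C6-C8 with a bond order of 1.30.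

Now the lengths. In the product the two new bonds measure C9-C2 at 1.57 Å at the product end of the path and C3-C8 at 1.57 Å at the path's product end. The optimised saddle point has a C9-C2 distance of 2.09 Å. The guess of 2.30 Å for C9-C2 came out 0.21 Å too long. The same structure has a C3-C8 distance of 2.12 Å at the transition state. The forecast of 2.10 Å for C3-C8 was 0.02 Å too short. The carbonyl group on the alkene lies away from the diene (exo), and the other approach is not told here.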